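Here is what we have on the board today: `[H]/N=C(/C)[N:12]=[C:9]=C.[CH4:11]>>[H]/N=C(/C)[NH:12][C:9](=C)[CH3:11]` is the first reaction, and `[H]/[N:10]=[C:2](\C)N.C[O:7][CH2:3]C>>C[O:7][C:2](C)(N)[NH:10][CH2:3]C` is the second reaction. Read each drawing from left to right, atom by atom, and keep your finger on the labels.

Start with the first reaction. What goes in? Methane goes in, and beside it an open chain that you can walk along from one end. You meet a nitrogen carrying a hydrogen, then a double bond from that nitrogen to a carbon bearing a methyl group. That carbon is joined to N12. N12 is double-bonded to C9, and C9 is double-bonded in turn to a methylene end, so two double bonds meet at C9.

Now look at the right side and ask where each labelled atom has gone. The methane carbon C11 is now a methyl group on C9. The hydrogen H11, bonded to C11 at the start, now sits on N12. Read bond by bond, C11-C9 forms, N12-H11 forms and C11-H11 breaks. N12-C9 drops to a single bond. Methane has in effect been split across that double bond, its methyl fragment going to the carbon and its hydrogen going to the nitrogen. At the transition state, the calculation has the reacting atoms C9, N12, H11 and C11 in a ring of four atoms. The product carries a methyl group and the methylene end, both on C9, and a new hydrogen on N12. The nitrogen with its own hydrogen, at the other end of the chain, comes through as it went in.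

All barriers here stand at ωB97M-V/def2-TZVP on geometries from B3LYP-D3(BJ)/def2-SVP in the gas phase; each barrier is counted from the separated molecules. Temperature 298.15 K; zero-point and thermal terms from a frequency calculation at B3LYP-D3(BJ)/def2-SVP. The barrier of the first reaction, kind by kind, in kcal/mol: 76.7 (electronic energy), 75.8 (with zero-point energy), 74.6 (enthalpy), 85.5 (free energy, harmonic, 1 atm), 83.5 (free energy, low modes after Grimme, 1 M).

Turn now to the drawing of the second reaction. On the left you find a carbon, C2, that bears a methyl group and an amino group and is double-bonded to N10, and N10 carries a hydrogen. Next to it stands an ether. Its oxygen, O7, bears a methyl group on one side and, on the other, an ethyl group attached through its methylene carbon, C3.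

Which atoms change partners here? Read the right side the same way you read the other drawing. C3-N10 forms, O7-C2 forms and C3-O7 breaks. C2-N10 drops to a single bond. So the ether comes apart at O7: the ethyl group ends up on N10, and the methoxy group, which is O7 with its methyl, ends up on C2. At the transition state the reacting atoms C3, N10, C2 and O7 make up a ring of four atoms. In the product C2 has four single bonds, to its methyl group, to the amino group, to O7 and to N10. N10 still carries its hydrogen and now carries the ethyl group too. The amino group and the methyl group on C2 take no part in the change.

From electronic energy to free energy, the second reaction's barrier in kcal/mol reads 79.7 (electronic energy), 78.7 (zero-point energy added), 78.4 (enthalpy), 91.0 (free energy, harmonic, 1 atm), 89.3 (free energy, low modes after Grimme, 1 M). Moving the standard state from 1 atm to 1 M lowers both free-energy barriers by 1.9 kcal/mol at 298.15 K (RT ln 24.46): in each reaction two molecules become one saddle point. What is left of the last step once the standard state is set aside, about -0.1 in the first reaction and about +0.1 kcal/mol in the second, is the low modes' treatment after Grimme.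

Now lay the two drawings next to each other. In both, a carbon-nitrogen double bond drops to a single bond, and the bond that breaks lies in the other reactant. In both, every atom on the left reappears on the right, with nothing lost. The fragments land differently, though. In the first reaction the bond that breaks joins carbon to hydrogen, and in the second reaction it joins carbon to oxygen. The nitrogen takes up a hydrogen in the first reaction and a carbon in the second reaction. The carbon of the double bond takes up a carbon in the first reaction and an oxygen in the second reaction. The substituents differ as well: the first reaction has a methylene end on that carbon, and the second reaction has an amino group there. Read along the changing bonds of both drawings once again and you find that one or more of the bonds that form or break in the first reaction end at a hydrogen atom, in the second reaction none does; both start from two molecules and end as one; the two are paired because their electronic barriers lie within 5.0 kcal/mol, their heavy atoms within three, they share no molecule and are not of one class.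

The second reaction's barrier is the higher in both: by 3.0 kcal/mol in electronic energy and by 5.8 kcal/mol in free energy (low modes after Grimme, 1 M), a gap wider by 2.8 kcal/mol. Zero-point energy gives +0.1, the step to enthalpy -0.9, the step to free energy -1.7 and the last step -0.3 kcal/mol to the first reaction's barrier less the second's; a plus raises the first reaction's barrier against the second's. No other step moves the gap as far as the step to free energy does; among pairs of this kind (a hydrogen at the changing bonds in one reaction alone; both from two molecules to one) chosen as this one is, computed alike, in which one step leads at all, it is that step in 42 of every 100. Going from enthalpy to free energy (harmonic, 1 atm) moves the second reaction's barrier by +12.6 and the first reaction's by +10.9 kcal/mol: the second reaction's step is the higher by 1.7 kcal/mol. The first reaction's step from enthalpy to free energy (harmonic, 1 atm), +10.9 kcal/mol, by its parts: +10.0 from translation, +2.6 from rotation, -1.7 kcal/mol from vibrations. Of the second reaction's step of +12.6 kcal/mol from enthalpy to free energy (harmonic, 1 atm), translation gives +10.7, rotation +5.8, the vibrations -3.9 kcal/mol. From the motion of whole molecules (translation and rotation) come 3.9 kcal/mol between the two steps, and 2.2 kcal/mol of that is taken back by the vibrations; in 82 of 100 pairs of this kind in which this step leads the larger of the two differences comes from the motion of whole molecules. This pair's two zero-point steps are about the same; in 67 of 100 pairs of this kind the zero-point step is the lower where a hydrogen is among the atoms whose bonds form or break; this share is counted over all pairs of the kind, and asks only which zero-point step is the lower.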